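Start with the drawing: `COc1ccc([C:7]#[N+:8][N-:3][C:2](OC)=[O:9])cc1>>COc1ccc(-[c:7]2[o:9][c:2](OC)[n:3][n:8]2)cc1`. C7 carries a para-methoxyphenyl ring and has a triple bond to N8. N8 bears the formal plus charge and links C7 to N3. N3 bears the formal minus charge and holds a methoxycarbonyl group through C2. That group gives C2 a double bond to the carbonyl oxygen O9 and a single bond to the oxygen of a methoxy group. The starting material is one molecule, neutral overall, and its reacting atoms run as an open chain from C7 through N8, N3 and C2 to O9. No second reagent appears in the drawing, and the two ends of that chain are what meet. The one bond that forms is C7-O9, between the carbonyl oxygen and the carbon that carries the aryl ring. No bond is marked as breaking outright, and the other changes are shifts of bond order along the chain: C7-N8 goes from triple to double, C2-O9 drops to a single bond, and N3-C2 rises to a double bond. The formal charges on N8 and N3 are gone in the product. What is new there is a five-membered ring of one oxygen, two nitrogens and two carbons. C7 now bears O9 and the aryl ring, while C2 bears O9 and the methoxy group.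

We have computed 31 reactions of this reaction's class ourselves and counted them into a card (the numbers of one class's reactions, counted together); as drawn, each of them is a ring closure of an N-acyl nitrile imine to a 1,3,4-oxadiazole; without exception they start from a nitrile imine with a methoxycarbonyl group on the end nitrogen and a carbon group on the nitrile carbon. The setting: electronic energy, ωB97M-V/def2-TZVP//B3LYP-D3(BJ)/def2-SVP, the gas phase; a barrier is measured from the minimum at the reactant end of the path. The card's barriers have a median of 7.0 kcal/mol; eight of ten lie between 6.4 kcal/mol and 7.9 kcal/mol. Tried on its own members, each left out in turn, the median of the others misses the calculated barrier by 0.6 kcal/mol on the mean; 90% of these estimates lie within two kcal/mol. Estimated from the other members alone, this reaction's barrier is 7.0 kcal/mol. For this reaction the calculation gives a barrier of 6.9 kcal/mol. Of the card's barriers eight in ten fill a range, and this one lies inside it. The estimate stands 0.1 kcal/mol too high, which is smaller than the 0.6 kcal/mol that the card errs by on the mean. At the saddle point, C7-O9 spans 2.17 Å to 2.24 Å over the card's middle eight tenths, is estimated at 2.23 Å and calculated at 2.23 Å.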